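The bonds that have to be made and broken stand in the atom labels of the step: `O=[C:5]=[C:3](Cl)Cl.ClC(Cl)=[C:6]=[O:2]>>O=[C:5]1[C:3](Cl)(Cl)[C:6](=C(Cl)Cl)[O:2]1`.

The step drawn here, read from left to right, is a [2+2] cycloaddition of two ketenes to a 4-alkylidene beta-lactone (the diketene type).

Which bonds are new on the product side? C3-C6 forms, and C5-O2 forms. Each of these two bonds joins an atom of one reactant to an atom of the other.

Which bonds are gone? Nothing is severed as drawn. The double bond C3-C5 drops to a single bond, and the double bond C6-O2 drops to a single bond.

What are the molecules? The two reactants are the same compound, dichloroketene, `O=C=C(Cl)Cl`, and the labels tell its two roles apart. In `O=[C:5]=[C:3](Cl)Cl` the central ketene carbon is C5 and the carbon with the two chlorine atoms is C3; this molecule reacts across its carbon-carbon double bond. In `ClC(Cl)=[C:6]=[O:2]` the central ketene carbon is C6 and the oxygen is O2; this molecule reacts across its carbon-oxygen double bond. The product side holds one molecule, `O=C1OC(=C(Cl)Cl)C1(Cl)Cl`, with a four-membered ring.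

What sits at the reacting atoms on the product side? C3 bears two chlorine atoms and has four single bonds. C5 bears the carbonyl oxygen of the lactone, and O2 is the ring oxygen. C6 bears a dichloromethylidene group, with both of its chlorine atoms on the carbon outside the ring.

The level is B3LYP-D3(BJ)/def2-SVP in the gas phase, for geometries and harmonic frequencies too; both reaction energies are taken between the separate, relaxed molecules of the two sides, the reactant side's energy being taken off the product side's; throughout this class two molecules become one. A correction of +2.9 kcal/mol leads from this step's reaction energy of -43.5 kcal/mol in electronic energy to -40.6 kcal/mol with zero-point energy. The correction is a change in zero-point energy, the energy that every vibration keeps even at absolute zero: two molecules end as one, so free motion has turned into further vibrations, and the product side holds more zero-point energy. Whatever the class, over 22,029 computed steps in which two molecules become one, the largest with 28 non-hydrogen atoms, the correction has a median of +4.5 kcal/mol, and four in five lie between +3.4 kcal/mol and +5.6 kcal/mol; so a step of no known class is estimated by its electronic reaction energy plus 4.5 kcal/mol, with 1.1 kcal/mol as the margin. That margin comes from the classes counted, most of them cycloadditions, and holds less often outside them. Among 134 counted steps of this class the median correction is +4.1 kcal/mol; +3.8 kcal/mol to +4.7 kcal/mol holds four in five; this step's own correction lies under that range. The reaction energy with zero-point energy of a further step of this class is estimated by its electronic reaction energy plus 4.1 kcal/mol, the margin being 0.6 kcal/mol, that range's farthest reach from its median; a margin here is on the correction alone, not on the reaction energy's own accuracy. For this step the count of molecules alone leads to -39.0 kcal/mol, the calculation to -40.6 kcal/mol: a gap of 1.6 kcal/mol, outside the count's margin of 1.1 kcal/mol. With the class known, -43.5 kcal/mol plus 4.1 kcal/mol comes to -39.4 kcal/mol, which leaves 1.2 kcal/mol to the computed -40.6 kcal/mol, outside the class's margin of 0.6 kcal/mol; of the two the class's rule lands nearer.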